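In `COC[C@H:5]1[CH2:1][CH:9]=[N:6]1>>COC/[CH:5]=[N:6]\[CH:9]=[CH2:1]`, the bond that has to be broken is C1-C5, and the bonds that have to be made double are C1-C9 and N6-C5, at the cost of the double bond C9-N6. As drawn, from left to right, this step is a four-electron ring opening of a 1-azetine. The reactant is a four-membered ring of three carbons and one nitrogen, joined in the sequence C5, C1, C9, N6 and back to C5. The ring holds one double bond, between C9 and N6. C9 carries one hydrogen and N6 carries none, so the nitrogen has only its two ring neighbours. C1 is a methylene group lying between C5 and C9, with two hydrogens and no other substituent. C5 is the saturated carbon on the nitrogen. It bears one hydrogen and a methoxymethyl group, a chain of a methylene carbon, an ether oxygen and a methyl group, and it is the one stereocentre drawn in the reactant. None of the atoms of that chain carries a label, and none of its bonds changes. No atom of the reactant has a formal charge. C1-C5 breaks, and the ring opens. C1-C9 rises to a double bond, N6-C5 rises to a double bond, and C9-N6 drops to a single bond. Each hydrogen stays on the carbon that bore it, and product and reactant are isomers. What is new in the open chain is a terminal methylene at C1, doubly bonded to C9, and a carbon-nitrogen double bond at C5, which now bears its hydrogen and the methoxymethyl group and is no longer a stereocentre. That double bond is drawn with the methoxymethyl group and C9 on the same side. Electronic energies in the gas phase, barriers from the reactant at its lowest located minimum; both levels on geometries from B3LYP-D3(BJ)/def2-SVP. -0.9 kcal/mol: by so much this step's barrier moves from B3LYP/def2-SVP, 35.7 kcal/mol, to B3LYP-D3(BJ)/def2-SVP, 34.8 kcal/mol. Its class, 328 steps computed alike, has a median of -0.3 kcal/mol for that change, with eight of ten from -1.3 kcal/mol to +0.3 kcal/mol: this step lies inside that span. A small median move, -0.3 kcal/mol: on a next step of this class computed alike allow for 1.0 kcal/mol around the barrier at B3LYP/def2-SVP with the median added: so near the sum came to the barrier at B3LYP-D3(BJ)/def2-SVP in eight of ten or more of these steps. On this step itself 35.7 kcal/mol with the median added gives 35.4 kcal/mol, 0.6 kcal/mol from the 34.8 kcal/mol at B3LYP-D3(BJ)/def2-SVP: within that allowance.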